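Question: in the step `O=[C:7]1[CH:8]=[C:2](C(F)(F)F)[C@H:1]1c1ccco1>>O=[C:7]=[CH:8]/[C:2](C(F)(F)F)=[CH:1]\c1ccco1`, which bonds change between the labelled atoms, how high is the barrier, and what does that say for a further reaction of the class?

C1 carries a hydrogen and a furan ring, bonded through the furan carbon next to the furan oxygen, and it is the one stereocentre of `O=[C:7]1[CH:8]=[C:2](C(F)(F)F)[C@H:1]1c1ccco1`. Its ring neighbour C2 carries the trifluoromethyl group. C8 carries a hydrogen, and C7 carries the carbonyl oxygen.

The step drawn here, read from left to right, is an electrocyclic ring opening of a cyclobutenone to a vinylketene.

The ring of the reactant has four atoms, all of them carbon. Read round it, the atoms are C7, C8, C2 and C1. C7 is the carbonyl carbon, joined to C8 and to C1 by single bonds. C8 and C2 share the ring's one carbon-carbon double bond, and C2 is joined to C1 by a single bond. The carbon bearing the furan ring is thus bonded directly to the carbonyl carbon, and the carbon bearing the trifluoromethyl group stands at the other end of the ring's double bond from C8.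

All four ring bonds change. C7-C1 breaks, and no new sigma link forms anywhere in the step. C7-C8 rises to a double bond. C2-C1 rises to a double bond. C8-C2 drops to a single bond. The furan ring and the trifluoromethyl group stay as drawn, and each hydrogen stays on its carbon.

The product `O=[C:7]=[CH:8]/[C:2](=[CH:1]\c1ccco1)C(F)(F)F` is an open chain. Its C7 is the central carbon of a ketene, double-bonded to its oxygen and to C8, and its C1 is an alkene carbon bearing the hydrogen and the furan ring, no longer a stereocentre.

B3LYP-D3(BJ)/def2-SVP for energies, geometries and harmonic frequencies alike, an ideal gas at 298.15 K and 1 atm; in this class one molecule passes through the saddle point, and barriers count from the minimum at the reactant end of the path.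

The Gibbs free energy of activation is the electronic barrier plus the changes in zero-point energy and thermal enthalpy, plus the entropy term, which is minus the temperature times the change in entropy.

This reaction's barrier: 24.6 kcal/mol in electronic energy, 22.7 kcal/mol in free energy; the correction is -1.9 kcal/mol.

By itself the entropy term is -0.1 kcal/mol: on one molecule's way to the saddle point, translation and nearly all rotation stay as they were.

96 reactions counted for the class: a median correction of -1.4 kcal/mol, four in five between -2.0 kcal/mol and -1.0 kcal/mol; here it lies inside that range.

What to try on a further reaction of the class: take off 1.4 kcal/mol, allow a margin of 0.6 kcal/mol; at least four cases in five stayed inside that.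

Here: 23.2 kcal/mol with the median correction, 22.7 kcal/mol by the calculation: 0.5 kcal/mol apart, inside the margin.

How often such an estimate holds was counted on some computed cases of the class; for further cases it may hold less often.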